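Trust nothing but the drawing, and start there. The step as drawn is `CC(C)/[CH:7]=[S+:4]/[O-:1].C[C:9](CC#N)=[CH2:8]>>CC(C)[C@@H:7]1[S:4][O:1][CH2:8][C@:9]1(C)CC#N`. Read the left side atom by atom. C7 carries one hydrogen and an isopropyl group, and a double bond joins it to S4. S4 bears a formal positive charge and holds O1, which bears a formal negative charge. In the other molecule, C8 is a methylene end with two hydrogens and a double bond to C9. C9 carries a methyl group and a methylene that bears the cyano group. So, beyond each other, C9 holds two carbon groups and C8 holds none.

Now the right side. The product holds a five-membered ring, and going round it one meets C7, S4, O1, C8 and C9. Two bonds form, C7-C9 and O1-C8. C7-S4 drops to a single bond. C9-C8 drops to a single bond. As drawn, C7 and C9 each end as a stereocentre.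

As drawn, from left to right, this step is a 1,3-dipolar cycloaddition of a sulfine (a thiocarbonyl oxide) to an alkene. This sulfine has two forms, and this step starts from the one with the larger group on carbon across from the oxygen; its barrier and reaction energy count from that form alone.

The drawing is silent on where the transition state lies, how high it stands and what the reaction energy is. Numbers come from the calculation alone, and their terms need stating. Unless the sentence names something else, read every energy as electronic energy at B3LYP-D3(BJ)/def2-SVP in the gas phase and every barrier as measured from the complex of the two partners. Bond orders are Wiberg bond orders in the IAO basis.

Keep to the atoms that must meet: C7 with C9, O1 with C8. Where does the transition state lie? The transition state is reached at 49% of the stretch of the path in which the bonds change. And what do C7-C9 and O1-C8 look like at that spot, in distance and in bond order? At 49% of the stretch of the path in which the bonds change, the electronic energy at B3LYP-D3(BJ)/def2-SVP in the gas phase is 20.0 kcal/mol above the complex of the two partners, with C7-C9 at 2.29 Å (bond order 0.35), O1-C8 at 2.07 Å (0.37). How much of the change in bond order does that amount to? The two forming bonds have made 37% of their change in bond order at the transition state, on average: by that measure (under 40% early, over 60% late) it is early; where it lies on the way, in per cent of the stretch, is another measure.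

A barrier from one level deserves suspicion. How high is it, and what does a second level say? The calculation gives a 20.0 kcal/mol barrier at B3LYP-D3(BJ)/def2-SVP in the gas phase, in electronic energy, above the complex of the two partners. Beside it stands a 27.5 kcal/mol barrier at ωB97M-V/def2-TZVP//B3LYP-D3(BJ)/def2-SVP in the gas phase, in electronic energy, above the complex of the two partners. The path runs in one stage.

Further along, what has become of C7-C9 and O1-C8? At 76% of the stretch of the path in which the bonds change, the electronic energy at B3LYP-D3(BJ)/def2-SVP in the gas phase is 7.0 kcal/mol above the complex of the two partners, with C7-C9 at 2.00 Å (bond order 0.73), O1-C8 at 1.76 Å (0.76). At 76% of that stretch the path is not yet at its end: the energy there lies 36.8 kcal/mol above the minimum at the product end of the path. The step has a reaction energy of -29.8 kcal/mol at B3LYP-D3(BJ)/def2-SVP in the gas phase, in electronic energy, between the minima at the two ends of the path. A basis as small as def2-SVP describes oxidised sulfur poorly. With the geometries unchanged, a better level, ωB97M-V/def2-TZVP, gives this step a reaction energy of -26.0 kcal/mol.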